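Which bonds go when this bridged lactone gives up carbon dioxide, and what is left behind? Start with the drawing and with what sits at its reacting atoms: `COC(=O)[C:6]1=[CH:3][C@H:1]2C[C@@H](c3ncco3)[C@@H:9]1[O:8][C:2]2=O>>COC(=O)[C:6]1=[CH:9][C@H](c2ncco2)C[CH:1]=[CH:3]1.O=[C:2]=[O:8]`. The step drawn here, read from left to right, is a retro-Diels-Alder loss of carbon dioxide from the bicyclic adduct of a 2-pyrone and an alkene.

The reactant is a bicyclic lactone: a six-membered carbon ring with two opposite ring carbons spanned by a two-atom lactone bridge. C1 and C9 are those two bridgeheads, and each carries one hydrogen. C1 holds the carbonyl carbon C2 of the bridge, and C9 holds the bridge oxygen O8, which is bonded to C2. Beside C1 stands C3, a carbon with one hydrogen, double-bonded to C6. C6 carries the methyl ester group and is bonded to C9. On its other side, C9 has a ring carbon bearing an oxazole ring, attached through the carbon between that ring's nitrogen and oxygen. A methylene group links this carbon to C1.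

Now read the product side. Two bonds break: C1-C2 and C9-O8. C2 and O8 leave as one unit, along with the carbonyl oxygen on C2, and that unit is carbon dioxide, in which O8-C2 rises to a double bond. In the carbon ring, C1-C3 rises to a double bond, C6-C9 rises to a double bond, and C3-C6 drops to a single bond. The other product is a cyclohexadiene with the methyl ester group on C6, the oxazole ring on the ring carbon beside C9, and the methylene group beside C1.

Each reaction energy is taken between the separate, relaxed molecules of the two sides; electronic energies in the gas phase are used throughout; the geometries come from B3LYP-D3(BJ)/def2-SVP and stay the same at both levels. For this step the calculation gives a reaction energy of -1.5 kcal/mol at M06-2X/def2-TZVP and of 0.4 kcal/mol at ωB97M-V/def2-TZVP, a shift of +1.9 kcal/mol; the two levels give the reaction energy opposite signs. For this class (384 counted steps), the shift has its median at +1.8 kcal/mol; +1.4 kcal/mol to +2.4 kcal/mol holds eight of ten; this step, one of those counted, lies inside that span. Given a further step of the class, the reaction energy at ωB97M-V/def2-TZVP is estimated as the one at M06-2X/def2-TZVP plus 1.8 kcal/mol, allowing 0.6 kcal/mol, as far as that span reaches from the median; such a margin covers the move from one level to the other and says nothing of the error left at the second. Applied to this step, the rule turns -1.5 kcal/mol into 0.3 kcal/mol (plus 1.8 kcal/mol); the value computed at ωB97M-V/def2-TZVP is 0.4 kcal/mol, 0.1 kcal/mol away, inside the margin.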